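Both reactants, `[H]/N=[C:8](\[C:6](N)=[CH:4]/N)[CH2:5]C` and `[H]/N=[C:8](\[C:6](N)=[CH:4]/N)[CH2:5]N`, share one skeleton. C8 is the imine carbon, bonded to C6 and to the methylene carbon C5. C6 bears an amino group and is drawn with a double bond to C4, which bears an amino group and one hydrogen. The single change sits on C5: a methyl group in one member, an amino group in the other.

What must happen between reactant and product? In the products `C[CH2:5][CH:4](N)[C:6](N)=[C:8]=N` and `N=[C:8]=[C:6](N)[CH:4](N)[CH2:5]N`, C5 is bonded to C4. C5-C4 forms and C5-C8 breaks. C6-C4 drops to a single bond, and C6-C8 rises to a double bond. The reacting atoms C4, C5, C8 and C6 make a ring of four atoms at the saddle point. The varied group therefore stands directly on the atom that trades one bond for another.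

How high is the barrier for such a shift, and what does the exchange on C5 do to it? For the energies, the level is B3LYP-D3/TZVP in the gas phase and the energies are given in electronic energy, unless something else is named; a barrier is counted from the reactant as the data set optimised it on its own. The energies are the RGD1 data set's own, at B3LYP-D3/TZVP; the set assigned each saddle point to its reaction with a trained classifier and reports no path followed from any of them at a DFT level; bond orders and charges are ours, at B3LYP-D3(BJ)/def2-SVP on the data set's geometries. The calculation gives this answer: going from the methyl member to the amino member lowers the barrier in electronic energy at B3LYP-D3/TZVP in the gas phase (above the reactant as the data set optimised it on its own) by 5.2 kcal/mol, from 90.3 kcal/mol to 85.1 kcal/mol.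

Where do the two products stand in energy? According to the calculation, the reaction energy in electronic energy at B3LYP-D3/TZVP in the gas phase (between the molecules of the two sides, each as the data set optimised it on its own) for the methyl member, 23.0 kcal/mol, and that for the amino member, 22.7 kcal/mol, are about the same.

How does the saddle point look in each member? A word on the measure comes beforehand: by bond order is meant the Wiberg bond order in the IAO basis, at B3LYP-D3(BJ)/def2-SVP on the data set's geometries. On its place between the two sides, the calculation finds that the transition state is central in both members.

C5 carries the varied group, and the bond it gives up is C5-C8. How far has that bond changed in each member? The calculation finds that the two members are about the same in the mean share of their change in bond order that the two forming and breaking bonds have made and the share of its change in bond order that C5-C8 has made, all at the transition state.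

The next bond to ask about is the new one, C5-C4. For it the calculation finds that the share of its change in bond order that C5-C4 has made at the transition state of the amino member, 29%, is smaller than that at the transition state of the methyl member, 35%.

How do the two bonds of C5 compare within the amino member? There, C5-C8 is further along than C5-C4 at the transition state of the amino member.

How evenly do the four changing bonds share the change at the saddle point? By the calculation, the synchronicity at the transition state of the methyl member, 0.75, is larger than that at the transition state of the amino member, 0.64.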